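Which groups sit on the reacting atoms? The reaction as drawn is `COC(=O)[C:6]1=[C:1](c2ccco2)[CH2:3][O:7][C:4](=O)[CH2:5]1>>COC(=O)[C:6]([C:1](c1ccco1)=[CH2:3])=[CH2:5].O=[C:4]=[O:7]`. On the left side, C6 carries the methyl ester group and C1 carries a furan ring, attached through the ring carbon next to the furan oxygen. C6 and C1 are the two ends of the one carbon-carbon double bond in the large ring. Beside them stand two methylene groups: C3 on C1 and C5 on C6.

What else does that ring hold? Going round from C1, it runs through C3, O7, C4 and C5 and returns by way of C6, six atoms in all. C4 is the carbonyl carbon of a lactone: it bears a doubly bonded oxygen outside the ring and has single bonds to O7 and C5. C3 thus stands between C1 and the ring oxygen, while C5 stands between C6 and the carbonyl carbon.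

Which bonds must go to reach the right side? The small product is carbon dioxide, and it holds C4, O7 and the carbonyl oxygen. The other product is a diene that holds neither C4 nor O7. So C5-C4 breaks, and C3-O7 breaks.

What becomes of the remaining ring bonds? C5-C6 rises to a double bond, and C1-C3 rises to a double bond. C3 and C5 are then the methylene ends of the diene. C6-C1 drops to a single bond, and it now joins the two new double bonds. O7-C4 rises to a double bond, and C4 departs with both its oxygens. The ester group stays on C6 and the furan ring stays on C1. Each bond of the ring is thus touched: two break and four change order.

What does it cost to pass from this ring to the two products?

No structure was relaxed in a solvent: each number there rests on single points at the gas-phase geometries and is set against the gas phase; energies are electronic, at B3LYP-D3(BJ)/def2-SVP, the barrier counted from the minimum at the reactant end of the path; 0.5 kcal/mol or less counts as about the same. The calculation finds for this step a barrier of 42.1 kcal/mol in the gas phase. Acetonitrile lowers the barrier by 1.2 kcal/mol in the conductor-like model and lowers it by 1.0 kcal/mol in SMD. Toluene lowers the barrier by 0.6 kcal/mol in the conductor-like model and lowers it by 0.3 kcal/mol in SMD: the second counts as about the same as in the gas phase. Of the two solvents in the conductor-like model, acetonitrile gives the lower barrier, by 0.6 kcal/mol.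

Charges are IAO charges. The labelled atoms are C1, C3, C4, C5, C6 and O7 of the drawn ring, where C5-C4 and C3-O7 break, C5-C6, C1-C3 and O7-C4 rise to double bonds, and C6-C1 drops to a single bond. Signs aside, the labelled atoms bear 0.18 e more charge at the transition state than at the reactant end of the path. Take 100 steps computed alike whose labelled atoms bear over 0.10 e more charge, signs aside, at the transition state: acetonitrile in the conductor-like model lowers the barrier in 62 of them, leaves it about the same in 21 and raises it in 17; this step is among the 62 with the lower barrier; in SMD acetonitrile lowers this step's barrier.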